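How far and in which direction do the barriers of the step `C[C@H:5]1C[N:3]=[CH:9][O:2]1>>C[C@H:5]1C[N:3]1[CH:9]=[O:2]` differ between two kinds of calculation on one set of geometries, where does the step stand in its class, and what is to be allowed for on a next step of that class? In the reactant, C5 bears a methyl group and a hydrogen and is joined to O2 and to a methylene group; the methylene group is bound to N3, which has a double bond to C9; C9 bears a hydrogen and closes the ring of five atoms through O2. What changes in this step is this: a carbon-nitrogen bond forms, a carbon-oxygen bond breaks, a carbon-oxygen single bond becomes a double bond and a carbon-nitrogen double bond becomes a single bond; the class of this step holds steps that start from one molecule, taken from two public data sets and computed anew, that share one pattern of such changes with it. Membership goes by the changing bonds and by which of them share an atom, not by what else the molecule bears; the largest member has 9 non-hydrogen atoms. Reactant and product are neutral isomers. C5 is the one stereocentre of the reactant, and N3 bears no hydrogen there. In the step, C5-O2 breaks and C5-N3 forms, C9-O2 rises to a double bond and N3-C9 drops to a single bond. At the saddle point the reacting atoms C5, N3, C9 and O2 form a ring of four atoms. New in the product is a ring of three atoms made up of C5, the methylene carbon and N3, and N3 now bears a formyl group, in which C9 carries the hydrogen and O2 is the carbonyl oxygen. Electronic energies in the gas phase, barriers from the minimum at the reactant end of the path; both levels on geometries from B3LYP-D3(BJ)/def2-SVP. 60.4 kcal/mol at M06-2X/def2-TZVP, 58.6 kcal/mol at ωB97M-V/def2-TZVP: this step's barrier moves by -1.8 kcal/mol between the two. Of its class 50 steps are computed alike: for them that move has a median of -2.9 kcal/mol, and eight of ten lie between -4.6 kcal/mol and -2.2 kcal/mol: this step lies over the upper end of that span. What carries over to a next step computed alike is the barrier at M06-2X/def2-TZVP plus the class's median, with an allowance of 1.7 kcal/mol, as an estimate of the barrier at ωB97M-V/def2-TZVP: of the steps counted, eight of ten or more bear that out. Taken as it is, this step's barrier at M06-2X/def2-TZVP misses the one at ωB97M-V/def2-TZVP by 1.8 kcal/mol; adding the median gives 57.5 kcal/mol and leaves 1.1 kcal/mol: within the allowance; the allowance is the longer of the span's two sides from the median, so a step beyond the end nearer the median can still lie within the allowance. This step is itself among the 50 steps counted.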